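`CC(C)[C:3]([C:8](=[OH+])[CH:6]=[CH2:5])=[CH2:1]`

Which bonds have to be made, and which undone, among C1, C3, C5, C6 and C8 in `CC(C)[C:3]([C:8](=[OH+])[CH:6]=[CH2:5])=[CH2:1]>>CC(C)[C:3]1=[C:8](O)[CH+:6][CH2:5][CH2:1]1`? The step drawn here, read from left to right, is a Nazarov cyclisation.

What stands on the left? The reactant `[CH2:5]=[CH:6][C:8](=[OH+])[C:3](=[CH2:1])C(C)C` is an open-chain cation, a protonated ketone with the positive charge drawn on its oxygen. The carbonyl carbon is C8, and it carries two arms. One arm is a plain vinyl group: C6 bears one hydrogen and is double-bonded to C5, a methylene end. The other arm starts at C3, which is double-bonded to C1, the second methylene end, and which also bears an isopropyl group. Read along the chain, the five carbons run C1, C3, C8, C6, C5, with the oxygen on the middle atom.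

What stands on the right? The product `CC(C)[C:3]1=[C:8](O)[CH+:6][CH2:5][CH2:1]1` has a ring of five carbon atoms and is still a cation. The ring runs C3, C8, C6, C5, C1 and back to C3. Its positive charge is drawn on C6, which keeps its one hydrogen. The oxygen on C8 is now a hydroxyl group. C5 and C1 are ring methylene groups, and a double bond joins the carbon with the isopropyl group to the carbon with the hydroxyl group.

Which bonds change, then? C5-C1 forms: it is the one new bond, it joins the two methylene ends, and it closes the ring. C5-C6 drops to a single bond. C3-C1 drops to a single bond as well. C6-C8 is drawn as a single bond on both sides.

What does the step bear at the reacting atoms? C1 and C5, the atoms that meet, each carry two hydrogens and no other group. Next to C5 stands C6, with its single hydrogen. Next to C1 stands C3, with the isopropyl group, the one alkyl group in the molecule. C8, with its oxygen, lies between C3 and C6.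

How far a bond has come means the share that it has made of its change in Wiberg bond order between the path's two ends; energies are electronic, at B3LYP-D3(BJ)/def2-SVP, in the gas phase, counted from the minimum at the reactant end of the path. The barrier comes to 13.9 kcal/mol, the reaction energy to -15.6 kcal/mol. The saddle point has C5-C1 at 2.18 Å (bond order 0.40). At the saddle point the forming bond has come 37% of its way; its class, 34 steps computed alike, has a median of 45%, with eight of ten from 36% to 51%: this step lies at the lower edge of that span. Up to a reaction energy of -2.8 kcal/mol, their median, these steps make up the half with the lower reaction energies, with saddle points at a median of 38%; the other half at 48%: in this class the bonds have come less far at the saddle points of the steps with the lower reaction energies; this step is of the half with the lower reaction energies. Three classes computed alike, in the order of their median reaction energies, each with that median and with the median of how far the bonds have come at its saddle points: 410 steps of the kind a 1,3-dipolar cycloaddition of a nitrile sulfide to an alkene: -33.6 kcal/mol, 27%; 195 steps of the kind a rearrangement of an isocyanide to a nitrile: -19.3 kcal/mol, 61%; this step's own class, 34 steps: -2.8 kcal/mol, 45%. At the more reliable ωB97M-V/def2-TZVP the median reaction energy for the 1,3-dipolar cycloaddition of a nitrile sulfide to an alkene would be about -44 kcal/mol in place of -33.6 kcal/mol.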